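How does this ring lose carbon dioxide, and how far does its barrier depend on the way it is calculated?

Start from the groups at the reacting atoms, and keep the drawing in view: `C[C:2]1=[C:3](c2ccc(Br)cc2)[CH2:6][C:5](=O)[O:8][CH2:1]1>>C[C:2]([C:3](c1ccc(Br)cc1)=[CH2:6])=[CH2:1].O=[C:5]=[O:8]`. The step drawn here, read from left to right, is a retro-hetero-Diels-Alder loss of carbon dioxide from a 3,6-dihydro-2-pyranone to a diene.

The reactant is a six-membered ring built from five carbon atoms and one oxygen atom. C2 carries a methyl group and C3 carries a phenyl ring with bromine in the para position, and these two substituted carbons are joined by the carbon-carbon double bond of the six-membered ring. C5 is the carbonyl carbon of the ester group, bearing its doubly bonded oxygen, and O8 is the ring oxygen of that ester. C1 and C6 are the two methylene groups of the ring: C1 stands between C2 and O8, and C6 stands between C3 and C5. Each bears two hydrogens and nothing else beyond its ring neighbours.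

Two bonds break in this step: C6-C5 and C1-O8. These are the two ring bonds that tie the ester unit to the carbon skeleton, so C5 and O8 leave as one fragment with the carbonyl oxygen still on C5. O8-C5 rises to a double bond, and C5 now bears two doubly bonded oxygens. C6-C3 rises to a double bond, C2-C1 rises to a double bond, and C3-C2 drops to a single bond. What is new in the diene is a pair of terminal methylene groups, C6 on C3 and C1 on C2, and each keeps its two hydrogens.

Barriers from the reactant at its lowest located minimum, in electronic energy, in the gas phase, on geometries optimised at B3LYP-D3(BJ)/def2-SVP.

From M06-2X/def2-TZVP to ωB97M-V/def2-TZVP this step's barrier goes from 45.9 kcal/mol to 44.2 kcal/mol: by -1.7 kcal/mol.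

The class's own record, 476 steps computed alike: a median move of -1.4 kcal/mol, eight of ten from -1.8 kcal/mol to -0.9 kcal/mol: this step lies inside that span.

In eight of ten or more of these steps the class's median, added to the barrier at M06-2X/def2-TZVP, gave the barrier at ωB97M-V/def2-TZVP to within 0.5 kcal/mol: on a next step of the class computed alike allow for that much.

Held against this step: the sum, 44.5 kcal/mol, lies 0.3 kcal/mol from the barrier at ωB97M-V/def2-TZVP, 44.2 kcal/mol: inside the allowance.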